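The trifluoroacetyl member is drawn as `C/[N:2]=[N+:8](\C)[N-:3]C(=O)C(F)(F)F.N#CC[C:6]#[CH:4]>>C[N:2]1[N:8](C)[N:3](C(=O)C(F)(F)F)[CH:4]=[C:6]1CC#N`. A chain of three nitrogens, N2, N8 and N3, meets the alkyne `[CH:4]#[C:6]CC#N`. N2 and the central N8 each carry a methyl group, and N8 bears the formal positive charge. N3 bears the formal negative charge and the trifluoroacetyl group. On the alkyne, C4 is the terminal carbon and C6 carries the cyanomethyl group. Two bonds form, N2-C6 and N3-C4, and they close a ring of five atoms. The ethyl member, `CC[N-:3]/[N+:8](C)=[N:2]/C`, carries an ethyl group on N3 and keeps everything else. The group that varies therefore sits on an atom that gains a bond.

The forecaster reasoned that the cyanomethyl group would affect the alkyne only mildly, so the nucleophilicity of N3 should decide. The ethyl group would leave the negative charge on N3 available. The trifluoroacetyl group would draw that charge towards the carbonyl oxygen, and that would stabilise the reactant. The forecaster argued that N3 would have to give up this conjugation on the way to the transition state. The forecaster expected the ethyl member to have the lower barrier, and it guessed a size for the gap.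

Unless something else is named, an energy here is an electronic energy at ωB97M-V/def2-TZVP on geometries from B3LYP-D3(BJ)/def2-SVP in the gas phase and a barrier is counted from the separated molecules. On the direction of the effect, the blind forecast that the ethyl member would have the lower barrier does not hold: the barrier in electronic energy above the separated molecules at ωB97M-V/def2-TZVP//B3LYP-D3(BJ)/def2-SVP in the gas phase for the trifluoroacetyl member, 10.8 kcal/mol, is lower than that for the ethyl member, 15.8 kcal/mol. The blind forecast of 4.0 kcal/mol for the gap by which the ethyl member would lie below the other, both barriers taken in electronic energy above the separated molecules at ωB97M-V/def2-TZVP//B3LYP-D3(BJ)/def2-SVP in the gas phase, came out 9.0 kcal/mol too large. In the calculation, the barrier in electronic energy above the separated molecules at ωB97M-V/def2-TZVP//B3LYP-D3(BJ)/def2-SVP in the gas phase of the ethyl member lies 5.0 kcal/mol above that of the trifluoroacetyl member. A second pair of barriers comes from the method of the geometries: the barrier in electronic energy above the separated molecules at B3LYP-D3(BJ)/def2-SVP in the gas phase for the trifluoroacetyl member, 4.6 kcal/mol, is lower than that for the ethyl member, 11.2 kcal/mol.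

Charges are IAO charges and bond orders are Wiberg bond orders in the IAO basis, at B3LYP-D3(BJ)/def2-SVP. Each member's transition state can now be read bond by bond, with N3-C4 at the varied site and N2-C6 at the other end of the chain. N3-C4 and N2-C6 are about equally far along at the transition state of the trifluoroacetyl member. Along the path, the transition state is early in both members. The two members are about the same in the share of its change in bond order that N2-C6 has made, the share of its change in bond order that N3-C4 has made, the charge on N3 and the charge on C6, all at the transition state. At the end of the step, where the ring stands closed, the reaction energy in electronic energy between the separate, relaxed molecules of the two sides at ωB97M-V/def2-TZVP//B3LYP-D3(BJ)/def2-SVP in the gas phase for the ethyl member, -56.6 kcal/mol, is higher than that for the trifluoroacetyl member, -62.8 kcal/mol.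

Two reacting atoms still carry different charges at the transition state. Among the alkyne carbons, the charge on C4 at the transition state of the ethyl member, -0.21 e, is more negative than that at the transition state of the trifluoroacetyl member, -0.16 e. Among the nitrogens, the charge on N2 at the transition state of the ethyl member, -0.26 e, is more negative than that at the transition state of the trifluoroacetyl member, -0.20 e. Does the charge on N2 go along with the barrier here?

In this pair the lower barrier in electronic energy above the separated molecules at ωB97M-V/def2-TZVP//B3LYP-D3(BJ)/def2-SVP in the gas phase goes with the less negative charge on N2 at the transition state.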